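At the reactant end of the path, every bond still stands as drawn on the left of the reaction `N#C[C:8]1=[C:3](c2ccccc2F)[C@@H:5]2O[C@H:6]1[CH:9]=[CH:7]2>>N#C[C:8]#[C:3]c1ccccc1F.o1[cH:5][cH:7][cH:9][cH:6]1`. As drawn, from left to right, this step is a retro-Diels-Alder loss of an alkyne from a 7-oxanorbornadiene to a furan. The reactant, `N#C[C:8]1=[C:3](c2ccccc2F)[C@H:5]2[CH:7]=[CH:9][C@@H:6]1O2`, is a bicycle: a six-membered carbocycle spanned by a one-atom oxygen bridge. The two bridgehead carbons are C5 and C6; each carries one hydrogen atom and is bonded to the bridging oxygen. Three links run between these bridgeheads: the oxygen itself, the pair C3 and C8, and the pair C7 and C9. Each of the two carbon pairs is joined by a double bond, and the two pairs differ in what they bear. C7 and C9 each carry one hydrogen atom and no other group. C3 bears a phenyl ring with a fluorine atom ortho to the point of attachment, and C8 bears the cyano group. Both groups therefore stand directly on reacting atoms, and the two ends of the substituted pair are different: C5 is attached to the aryl-bearing carbon, C6 to the cyano-bearing carbon. The bridging oxygen bears no substituent.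

Two bonds break in this step, C5-C3 and C6-C8. These are the two single bonds that tie the substituted pair to the bridgeheads. Once both are broken, C3 and C8 depart as the alkyne `N#C[C:8]#[C:3]c1ccccc1F`, with the aryl group on one end and the cyano group on the other, and C8-C3 rises to a triple bond. The aryl ring and the cyano group appear unchanged in this product. The atoms C5, C7, C9 and C6 remain with the oxygen as the ring of furan, `[cH:9]1[cH:7][cH:5]o[cH:6]1`. In that ring, C5-C7 and C9-C6 each rise to a double bond, and C7-C9 drops to a single bond. The two carbon-oxygen bonds of the bridge are present on both sides of the reaction. C5 and C6 become the ring carbons flanking the oxygen, and C7 and C9 become the pair between them.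

A bond's progress is the share made of its change in Wiberg bond order from end to end of the path; the energies, electronic, in the gas phase, at B3LYP-D3(BJ)/def2-SVP, count from the minimum at the reactant end of the path. This step's barrier is 32.8 kcal/mol and its reaction energy +8.8 kcal/mol. At the saddle point C5-C3 measures 2.08 Å (bond order 0.43) and C6-C8 measures 2.26 Å (bond order 0.32). 61%: so far, on the mean, the two breaking bonds have come at the saddle point; over 181 steps of the class, computed alike, the median is 60%, and the middle eight tenths run from 59% to 63%: this step lies inside that span. These steps split at their median reaction energy, +11.1 kcal/mol: the less uphill half has its saddle points at a median of 60%, the other half at 61%: within a point of each other: in this class the two halves do not part; this step is of the less uphill half. Beside two other classes computed alike, from the most downhill on, each with its median reaction energy and the median of how far the bonds have come at its saddle points: 176 steps of the kind an epoxidation of an alkene by a peracid (the Prilezhaev reaction): -53.6 kcal/mol, 27%; 35 steps of the kind a selenoxide syn elimination: -6.7 kcal/mol, 46%; this step's own class, 181 steps: +11.1 kcal/mol, 60%. In this step's class the bonds have come within 3 points of the class's median in eight of ten or more of the steps: so much to allow for on a next step of the class. On the same geometries the more reliable ωB97M-V/def2-TZVP gives this step a barrier of 40.1 kcal/mol and a reaction energy of +14.4 kcal/mol. At ωB97M-V/def2-TZVP the median reaction energy for this step's class would be about +14 kcal/mol in place of +11.1 kcal/mol.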